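We start with the drawing on the board: `COC(=O)c1ccc([S@:1]([CH2:5][CH3:8])=[O:9])cc1>>[CH2:8]=[CH2:5].COC(=O)c1ccc([S:1][OH:9])cc1`. The forecaster pictured one cyclic move on seeing this drawing: O9 would pull H8 off C8 while C5-S1 would break. As drawn, from left to right, this step is a sulfoxide syn elimination.

Let us read the drawing atom by atom. S1 carries O9, the aryl ring and the ethyl group. C5 is the ethyl carbon bound to S1, and C8 is the terminal carbon that holds H8. The ring bears a methyl ester para to S1. On the right of the arrow, C8-C5 rises to a double bond in ethylene, and the former H8 now sits on O9, which stays on S1 as S1-O9 drops from a double to a single bond.

How high should the climb be? The forecaster reasoned that the ethyl group offers only primary hydrogens. It reasoned that C8 would be unactivated and would give the new double bond no extra help. The forecaster thought the para ester would make the oxygen somewhat less basic. It reasoned that the same ester would help C5-S1 to break a little. The forecaster judged these effects to be modest and roughly offsetting. The barrier should sit near that of a simple alkyl case, eased slightly by the ester.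

What about the saddle point itself? The forecaster pictured H8 roughly midway between C8 and O9. It thought C5-S1 would be only moderately stretched, since that bond would start long and weak. The forecaster concluded that neither bond change would be near completion. The forecaster inferred that the double bond in ethylene would be only partly formed and that the transition state would be central.

Now we turn to the calculation. What follows is free energy (harmonic, 1 atm) at PBE0-D3(BJ)/def2-TZVP on geometries from B3LYP-D3(BJ)/def2-SVP in the gas phase wherever nothing else is named, with each barrier counted from the minimum at the reactant end of the path. How high is the climb from the reactant? The barrier in free energy (harmonic, 1 atm) above the minimum at the reactant end of the path in the gas phase, always with the saddle point and the minima on both sides as optimised at B3LYP-D3(BJ)/def2-SVP, comes to 19.5 kcal/mol at B3LYP-D3(BJ)/def2-SVP, 30.1 kcal/mol at M06-2X/def2-TZVP, 21.8 kcal/mol at PBE0-D3(BJ)/def2-SVP, 27.6 kcal/mol at ωB97X-D/6-311+G(d,p) and 28.4 kcal/mol at PBE0-D3(BJ)/def2-TZVP. The blind forecast of 29.0 kcal/mol for the barrier in free energy (harmonic, 1 atm) above the minimum at the reactant end of the path at PBE0-D3(BJ)/def2-TZVP//B3LYP-D3(BJ)/def2-SVP in the gas phase lies 0.6 kcal/mol over the calculated value and counts as a hit.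

For the step as a whole, the calculation has a reaction energy of 13.5 kcal/mol in free energy (harmonic, 1 atm) between the minima at the two ends of the path at PBE0-D3(BJ)/def2-TZVP//B3LYP-D3(BJ)/def2-SVP in the gas phase. What does a continuum of solvent do to the climb? Going from the gas phase to the SMD (solvation model based on density) continuum model of acetonitrile at B3LYP-D3(BJ)/def2-SVP, in electronic energy, raises the barrier, counted from the reactant at its lowest located minimum, by 1.9 kcal/mol. Going from the gas phase to the SMD (solvation model based on density) continuum model of toluene at B3LYP-D3(BJ)/def2-SVP, in electronic energy, moves the barrier, counted from the reactant at its lowest located minimum, by 0.8 kcal/mol, which counts as about the same.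

Let us go to the geometry, beginning with the bond to sulfur. The optimised reactant has C5-S1 measuring 1.86 Å at the reactant end of the path, and the saddle point has C5-S1 measuring 2.45 Å at the transition state. The forecast of 2.35 Å for C5-S1 is 0.10 Å shorter than the calculated value and counts as a hit.

Now we follow the hydrogen on its way across. Its old partner begins with H8-C8 measuring 1.10 Å at the reactant end of the path and arrives at H8-C8 measuring 1.33 Å at the transition state. On the oxygen side we write down H8-O9 measuring 0.98 Å at the product end of the path, and beside it H8-O9 measuring 1.30 Å at the transition state. The forecast of 1.25 Å for H8-O9 is 0.05 Å shorter than the calculated value and counts as a hit.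

Lengths alone leave open how far each bond has come, so we bring in a second measure: the charges are IAO charges and the bond orders are of Wiberg's kind, in the IAO basis, at B3LYP-D3(BJ)/def2-SVP. The saddle point carries an H8-O9 bond order of 0.40 at the transition state, an H8-C8 bond order of 0.48 and a C5-S1 bond order of 0.38. The carbon pair that ends up in ethylene stands at a C8-C5 bond order of 1.41. The bond order of H8-C8 at the transition state, 0.48, is larger than that of C5-S1, 0.38.

How is the charge spread at this point? Sulfur starts with a charge of 1.04 e on S1 at the reactant end of the path and has a charge of 0.66 e on S1 at the transition state. The oxygen starts with a charge of -0.87 e on O9 at the reactant end of the path and has a charge of -0.69 e on O9 at the transition state.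

We can now write the progress of each bond on the board. H8-O9 stands at 48% of its change in bond order. H8-C8 stands at 51% of its change in bond order. C5-S1 stands at 56% of its change in bond order. Along the path H8-C8 and H8-O9 change together, and at the transition state, H8-C8 and H8-O9 are about equally far along. Along the path the bonds change in one stage.

That leaves the position of the saddle point on the path. The three forming and breaking bonds have made 52% of their change in bond order on average at the transition state. The blind forecast that the transition state would be central holds: the transition state is central.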